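The forecaster could see the drawn structures, `[C@@H]1([N:3](CCC[CH2:7][Br:2])Cc2c(cccc2)OC)[C@H](C(c2ccc(cc2)F)c2ccc(cc2)F)N2CCC[C@@H]1CC2>>c1cc(ccc1C(c1ccc(F)cc1)[C@@H]1N2CC[C@@H](CCC2)[C@@H]1[N+:3]1(Cc2ccccc2OC)CCC[CH2:7]1)F.[Br-:2]`, together with the bonds that change, the level and the medium; it could see no number of the calculation. Read left to right, the step is a cyclisation in which an amine drives out bromide from its own chain. In the reactant, N3 carries three groups: an ortho-methoxybenzyl group, a ring carbon of a bridged bicyclic amine, and a four-carbon chain. C7, the terminal carbon of that chain, bears Br2. N3-C7 forms and C7-Br2 breaks. The products are a cation with a formal positive charge on N3 and a bromide anion. The ring closed in the cation is five-membered.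

The forecaster reasoned that the step would create charge because a neutral molecule would give a separated cation and anion. It expected nothing in the gas phase to stabilise the departing bromide. The forecaster pictured a late, strongly polar transition state resembling a tight ion pair. Closure to a five-membered ring was thought to be the most favourable case, although the short tether should bend the attack away from collinear. The heavily substituted nitrogen should raise the barrier a little and should keep the forming bond somewhat longer than with a small amine. The forecaster argued that the electron-rich amine and the polarisable surroundings would work the other way. Freezing the flexible chain should cost some free energy, though less than bringing two separate molecules together would. The forecaster concluded that these effects would combine into one figure for the barrier. It expected C7-Br2 to be strongly stretched by the departure of the bromide. It also expected N3-C7 to be fairly advanced but clearly longer than a finished bond.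

OrbMol v2 (a neural network potential) provided both energies and geometries. The measure is gas-phase free energy (Grimme's treatment of low modes, 298 K, 1 atm), from the path's first minimum. For this ring closure, the computation shows a 10.4 kcal/mol reaction energy, from the first minimum to the last, the products staying together as an ion pair. Computed for the same step is a 29.4 kcal/mol barrier. The blind guess of 25.0 kcal/mol for the barrier lay 4.4 kcal/mol too low. The path was traced from a single starting conformer.

Now the geometry. Wiberg bond orders come from GFN2-xTB. The product has N3-C7 of length 1.54 Å at the path's end. The optimised transition state shows N3-C7 with a bond order of 0.35 at the saddle point and N3-C7 at 2.04 Å in the transition state. The forecast of 2.08 Å for N3-C7 came out 0.04 Å too long. On the side of the bromide, the reactant has C7-Br2 measuring 1.95 Å at the path's start. The saddle point in turn has C7-Br2 with a bond order of 0.51 at the transition state and C7-Br2 at 2.55 Å at the saddle point. The forecast of 2.62 Å for C7-Br2 proved 0.07 Å too long. The potential imitates ωB97M-V in def2-TZVPD. The reaction energy is uphill only because nothing solvates the ions in the gas phase: in a polar solvent such a ring closure runs downhill, to the ammonium salt.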